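`Clc1ccc([CH:4]=[N+:7]=[N-:6])cc1.C[C:9]1=[CH:8]C1`

Student: my notes hold several different values for the barrier of this cycloaddition, so which of them is the barrier?

Begin with the ring of five atoms in which the bonds change: C4, N7 and N6 of `Clc1ccc([CH:4]=[N+:7]=[N-:6])cc1`, and C8 and C9 of `C[C:9]1=[CH:8]C1`. C4-C9 forms and N6-C8 forms, and that closes the ring of `C[C@@:9]12C[C@@H:8]1[N:6]=[N:7][C@@H:4]2c1ccc(Cl)cc1`. C9-C8 and C4-N7 each drop to a single bond in the drawn product. There is one saddle point for all of this. How high does it lie, in which kind of energy, and counted from where?

A convention has to come before any value: barriers are counted from the separated molecules; unless something else is named they are given in electronic energy, in the gas phase, at ωB97M-V/def2-TZVP//B3LYP-D3(BJ)/def2-SVP. For this step the calculation gives a barrier of 11.7 kcal/mol in electronic energy above the separated molecules at ωB97M-V/def2-TZVP//B3LYP-D3(BJ)/def2-SVP in the gas phase. That value is the bare electronic one.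

Now go through the kinds of energy in turn. Zero-point energy is the vibrational energy that a molecule keeps even in its lowest vibrational state. With it included, the same saddle point has a barrier of 12.9 kcal/mol in electronic energy with zero-point energy above the separated molecules at ωB97M-V/def2-TZVP//B3LYP-D3(BJ)/def2-SVP in the gas phase. Next is the enthalpy, where the value becomes a barrier of 12.3 kcal/mol in enthalpy above the separated molecules at ωB97M-V/def2-TZVP//B3LYP-D3(BJ)/def2-SVP in the gas phase. Then comes the free energy, and the computed result is a barrier of 25.8 kcal/mol in free energy (harmonic, 1 atm) above the separated molecules at ωB97M-V/def2-TZVP//B3LYP-D3(BJ)/def2-SVP in the gas phase. As for the size of that change, going from electronic energy to free energy (harmonic, 1 atm) at B3LYP-D3(BJ)/def2-SVP in the gas phase raises the barrier, counted from the separated molecules, by 14.2 kcal/mol. What happens when the low modes are handled after Grimme? The answer is a barrier of 26.4 kcal/mol in free energy (low modes after Grimme, 1 atm) above the separated molecules at ωB97M-V/def2-TZVP//B3LYP-D3(BJ)/def2-SVP in the gas phase. What does the standard state do? Keeping that treatment of the low modes, one arrives at a barrier of 24.5 kcal/mol in free energy (low modes after Grimme, 1 M) above the separated molecules at ωB97M-V/def2-TZVP//B3LYP-D3(BJ)/def2-SVP in the gas phase.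

The second thing to settle is the starting point of the count. From where else can the climb be counted? Back in the bare electronic kind, the other starting point leads to a barrier of 16.7 kcal/mol in electronic energy above the complex of the two partners at ωB97M-V/def2-TZVP//B3LYP-D3(BJ)/def2-SVP in the gas phase. In free energy, again with the low modes after Grimme, this zero leads to a barrier of 18.8 kcal/mol in free energy (low modes after Grimme, 1 M) above the complex of the two partners at ωB97M-V/def2-TZVP//B3LYP-D3(BJ)/def2-SVP in the gas phase. How far apart do the two zeros lie at the level of the geometry? There, counted from the complex of the two partners the barrier in electronic energy at B3LYP-D3(BJ)/def2-SVP in the gas phase is 6.4 kcal/mol higher than counted from the separated molecules. Keep basis-set superposition in mind: with a double-zeta basis, partners that sit close use each other's basis functions, so the complex and the saddle point both come out a few kcal/mol too low relative to the separated molecules.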